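Let us start at the board with the two partners as drawn. On the dipole `C/[N+:8]([CH2-:6])=[CH:3]\[C:1](C)=[O:7]`, C3 carries an acetyl group, N8 carries a methyl group, and C6 is a bare methylene end. On the alkene `CC(=O)N[CH:5]=[CH2:10]`, C5 carries an acetamido group through its nitrogen, and C10 is a bare methylene end. Each end of the dipole can meet either end of the alkene, and that gives us the fork. On one branch C3-C10 and C6-C5 form, and we call these the substituted carbons apart paths: `C/[N+:8]([CH2-:6])=[CH:3]\[C:1](C)=[O:7].CC(=O)N[CH:5]=[CH2:10]>>CC(=O)N[C@H:5]1[CH2:6][N:8](C)[C@@H:3]([C:1](C)=[O:7])[CH2:10]1`. On the other branch C3-C5 and C6-C10 form, and we call these the substituted carbons bonded paths: `CC(=O)/[CH:3]=[N+:8](\C)[CH2-:6].CC(=O)N[CH:5]=[CH2:10]>>CC(=O)N[C@H:5]1[C@@H:3](C(C)=O)[N:8](C)[CH2:6][CH2:10]1`. Each branch comes in two shapes, endo and exo, with the acetamido group on the side of the dipole's middle atom or away from it. That makes four paths from one common start.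

What would one expect from these drawings alone? The forecaster reasoned that the acetyl group would pull density out of the dipole and make C3 the accepting end, but probably had the ends reversed, since the acetyl group stabilises negative charge on C3 and leaves C6 as the likelier accepting end. It reasoned that the amide nitrogen would push density into the alkene and make C10 the nucleophilic end. The forecaster expected that C3 would pair with C10 and that C6 would close onto C5. The forecaster reasoned that the bonded branch would join C10 to C6, which on that probably mistaken view of the dipole it took to be equally nucleophilic, and would put the two groups on adjacent carbons. The forecaster expected that both apart paths would lie below both bonded paths. The forecaster reasoned that the endo shape would allow a contact between the amide hydrogen and the acetyl oxygen. The forecaster expected that endo would lie below exo on each branch, and that the choice of branch would outweigh the endo-exo difference.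

Unless the sentence names something else, read every energy as electronic energy at ωB97M-V/def2-TZVP on geometries from B3LYP-D3(BJ)/def2-SVP in the gas phase and every barrier as measured from the separated molecules. On the order of the four paths, the blind forecast that the barriers would rise in the order the endo substituted carbons apart path, the exo substituted carbons apart path, the endo substituted carbons bonded path and the exo substituted carbons bonded path does not hold: in rising order of the barrier in electronic energy above the separated molecules at ωB97M-V/def2-TZVP//B3LYP-D3(BJ)/def2-SVP in the gas phase: the endo substituted carbons bonded path, 2.9 kcal/mol; the endo substituted carbons apart path, 4.3 kcal/mol, and the exo substituted carbons apart path, 4.9 kcal/mol, about the same; the exo substituted carbons bonded path, 6.3 kcal/mol.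

Let us put the two endo paths side by side. The barrier in electronic energy above the separated molecules at ωB97M-V/def2-TZVP//B3LYP-D3(BJ)/def2-SVP in the gas phase of the endo substituted carbons apart path lies 1.4 kcal/mol above that of the endo substituted carbons bonded path, and the endo substituted carbons bonded path is favoured over the endo substituted carbons apart path, of the paths computed. The four paths show a range of 3.4 kcal/mol between the lowest and the highest value of the barrier in electronic energy above the separated molecules at ωB97M-V/def2-TZVP//B3LYP-D3(BJ)/def2-SVP in the gas phase in the series.

Now we turn to the transition states themselves. Charges are IAO charges and bond orders are Wiberg bond orders in the IAO basis, at B3LYP-D3(BJ)/def2-SVP. The transition state is early in all four paths. On the endo paths, the two forming bonds have made 33% of their change in bond order on average at the transition state of the endo substituted carbons apart path, and the two forming bonds have made 30% of their change in bond order on average at the transition state of the endo substituted carbons bonded path. On the exo paths, the two forming bonds have made 34% of their change in bond order on average at the transition state of the exo substituted carbons apart path, and the two forming bonds have made 30% of their change in bond order on average at the transition state of the exo substituted carbons bonded path.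

How even is the bond making? The endo paths show a synchronicity of 0.87 at the transition state of the endo substituted carbons apart path and a synchronicity of 0.60 at the transition state of the endo substituted carbons bonded path. The exo paths show a synchronicity of 0.92 at the transition state of the exo substituted carbons apart path and a synchronicity of 0.66 at the transition state of the exo substituted carbons bonded path. At the transition state of the endo substituted carbons bonded path, C6-C10 is further along than C3-C5.

Next we look at C3, the carbon that bears the acetyl group. In rising order of the charge on C3 at the transition state: the endo substituted carbons bonded path, -0.21 e, and the exo substituted carbons bonded path, -0.21 e, about the same; the endo substituted carbons apart path, -0.17 e, and the exo substituted carbons apart path, -0.16 e, about the same.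

Does the charge on C3 at the transition state go along with the barrier?

Among the four paths, in two of the four pairs that differ in both, the lower barrier in electronic energy above the separated molecules at ωB97M-V/def2-TZVP//B3LYP-D3(BJ)/def2-SVP in the gas phase goes with the more negative charge on C3 at the transition state, in the other two with the less negative: the two do not go one way together; in one further pair the barrier differs though that charge does not.

Does the reaction energy go along with the barrier here?

Among the four paths, in two of the three pairs that differ in both, the lower barrier in electronic energy above the separated molecules at ωB97M-V/def2-TZVP//B3LYP-D3(BJ)/def2-SVP in the gas phase goes with the lower reaction energy between the separate, relaxed molecules of the two sides, in the other one with the higher: the two do not go one way together; in two further pairs the barrier differs though the reaction energy does not.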